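`C=C[C:7]#[N+:5][O-:2].CN(C)C(=O)[C:3]#[N:6]`

A vinyl group sits on C7, the carbon of the nitrile oxide `C=CC#[N+][O-]`, and the carbonyl carbon of a dimethylamide group sits on C3, the carbon of the cyano group in `CN(C)C(=O)C#N`. The reaction as drawn is `C=C[C:7]#[N+:5][O-:2].CN(C)C(=O)[C:3]#[N:6]>>C=C[c:7]1[n:5][o:2][c:3](C(=O)N(C)C)[n:6]1`. As drawn, from left to right, this step is a 1,3-dipolar cycloaddition of a nitrile oxide to a cyano group. In the nitrile oxide, C7 carries a triple bond to N5, N5 bears the formal positive charge, and O2, joined to N5, bears the formal negative charge. In the cyano compound, C3 carries a triple bond to N6, and the amide nitrogen attached to the carbonyl carbon bears two methyl groups. Two bonds form: C7-N6, from the nitrile oxide carbon to the cyano nitrogen, and O2-C3, from the nitrile oxide oxygen to the cyano carbon. The product `C=C[c:7]1[n:5][o:2][c:3](C(=O)N(C)C)[n:6]1` contains a five-membered ring running through C7, N5, O2, C3 and N6. C7-N5 and N6-C3, triple bonds in the reactants, are ring bonds in this product, which carries no formal charges. Every structure stays as optimised in the gas phase; a solvent model changes the energy alone; every barrier is taken from the separated molecules; one level serves throughout, B3LYP-D3(BJ)/def2-SVP, and the energies are electronic. In the gas phase this step's barrier is 6.9 kcal/mol; in a conductor-like polarizable continuum model of toluene it is 8.8 kcal/mol: the change of medium shifts the barrier by +1.9 kcal/mol. Across the 66 steps counted in this class, eight of ten shifts lie from +1.4 kcal/mol to +2.7 kcal/mol, around a median of +2.0 kcal/mol; this step is one of the counted; it lies within that span. For a further step that belongs to this class, the barrier in the conductor-like model of toluene is estimated as the one in the gas phase plus 2.0 kcal/mol; the margin on that is 0.7 kcal/mol (so far does the span reach from its median); the margin is on the shift alone, not on how true the continuum model is. Carried out on this step, the rule gives 6.9 kcal/mol plus 2.0 kcal/mol, that is 8.9 kcal/mol; in the conductor-like model of toluene the calculation finds 8.8 kcal/mol; the two lie 0.1 kcal/mol apart, inside the margin; without the 2.0 kcal/mol of the rule the gap is 1.9 kcal/mol.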